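Reacting atoms as drawn in `C[C:9](C)=[O+:7][O-:6].N#Cc1cccc(C[NH2:4])c1>>C[C:9](C)([O:7][OH:6])[NH:4]Cc1cccc(C#N)c1`: C9 carries two methyl groups and a double bond to O7, O7 carries a formal plus charge and a single bond to O6, and O6 is the end of the chain with a formal minus charge. On the other partner, N4 carries H4, a second hydrogen and a methylene carbon. The step drawn here, read from left to right, is an addition of an N-H bond across a carbonyl oxide. The left side holds two molecules. The carbonyl oxide `C[C:9](C)=[O+:7][O-:6]` is the small one, a three-atom carbon-oxygen-oxygen chain with its two methyl groups on the carbon end. The amine `N#Cc1cccc(C[NH2:4])c1` is built on a benzene ring with two substituents, the methylene carbon that bears N4 and a cyano group, and one ring carbon stands between the two ring positions that carry them. The right side is one molecule, `C[C:9](C)([NH:4]Cc1cccc(C#N)c1)[O:7][OH:6]`, drawn with no formal charges. C9-N4 forms as a new bond, joining the carbon end of the chain to the amine nitrogen. H4 passes from N4 to O6: N4-H4 breaks and O6-H4 forms as a new bond. C9-O7 drops to a single bond. Two bonds form and one breaks. In the product, C9 carries four single bonds, to its two methyl groups, O7 and N4. The chain from C9 through O7 and O6 ends in H4, a hydroperoxy group on C9. N4 carries the methylene carbon and one remaining hydrogen. The geometries come from B3LYP-D3(BJ)/def2-SVP and stay the same at both levels; a reaction energy is the difference between the separate, relaxed molecules of the two sides; all energies are electronic energies in the gas phase. This step's reaction energy reads -45.0 kcal/mol at M06-2X/def2-TZVP and -44.1 kcal/mol at ωB97M-V/def2-TZVP: the reaction energy shifts by +0.9 kcal/mol. Over 41 counted steps of this class, the median shift is +0.9 kcal/mol, with eight of ten between +0.4 kcal/mol and +1.6 kcal/mol; this step, one of those counted, lies inside that span. With a further step of this class in hand, its reaction energy at M06-2X/def2-TZVP plus 0.9 kcal/mol stands for the one at ωB97M-V/def2-TZVP; 0.7 kcal/mol is the margin (how far that span reaches from its median); the margin tells how well the one level can stand in for the other in this class, not how accurate either is; 0.7 kcal/mol of margin on a median of 0.9 kcal/mol is more than half: what carries to a further step is the direction of the shift more than its size. On this step -45.0 kcal/mol plus 0.9 kcal/mol gives -44.1 kcal/mol, which is the value computed at ωB97M-V/def2-TZVP to the tenth; without the median shift the two values lie 0.9 kcal/mol apart.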